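Start where nothing has changed yet, with two separate molecules: `CC(C)(C)[CH:5]=[N+:9]=[N-:4]` and `FC(F)(F)[C:3]#[CH:6]`. What can be read off these drawings alone? In the diazo compound, C5 carries a tert-butyl group and a hydrogen and is drawn with a double bond to N9, which bears the formal positive charge; N4 at the end of the chain bears the formal negative charge. In the alkyne, C3 carries the trifluoromethyl group, and C6 is the end with the hydrogen.

Now the far end, `CC(C)(C)[C@@H:5]1[N:9]=[N:4][C:3](C(F)(F)F)=[CH:6]1`. The drawn product is a ring of five atoms. To get there, C5-C6 forms and N4-C3 forms. Within the old skeletons, C5-N9 drops to a single bond, and the triple bond C6-C3 is drawn as a double bond in the product. The reacting atoms at the transition state make a ring of five atoms as well.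

That much is bookkeeping. What remains open cannot be read off a drawing. How do the two new contacts stand at the start of the stretch in which the bonds change? Where on that stretch does the transition state lie? How high is it? Do the bonds change in one go or in separate episodes? And how do the ring-closing bonds stand near the product end?

A sceptic first asks what the numbers mean. On the measures, bond orders are Wiberg bond orders in the IAO basis and charges are IAO charges. On the energies, what follows is electronic energy at B3LYP-D3(BJ)/def2-SVP in the gas phase wherever nothing else is named, with each barrier counted from the complex of the two partners.

The place to look at the reactant end is the pair of gaps between the two molecules, from C5 to C6 and from N4 to C3. In the calculation, at 1% of the stretch of the path in which the bonds change the electronic energy at B3LYP-D3(BJ)/def2-SVP in the gas phase is 5.3 kcal/mol above the complex of the two partners, with C5-C6 at 2.67 Å (bond order 0.07), N4-C3 at 2.69 Å (0.05).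

The next thing to know is the position of the top. The computed path shows that the transition state lies at 32% of the stretch of the path in which the bonds change. How is that position to be judged? Judged by how far the bond changes have come, the transition state is early.

What does the ring look like at that place, and what does it cost? There, at 32% of the stretch of the path in which the bonds change the electronic energy at B3LYP-D3(BJ)/def2-SVP in the gas phase is 10.3 kcal/mol above the complex of the two partners, with C5-C6 at 2.28 Å (bond order 0.30), N4-C3 at 2.37 Å (0.21). Stated as a barrier, the geometry's own level yields a barrier in electronic energy above the complex of the two partners at B3LYP-D3(BJ)/def2-SVP in the gas phase that comes to 10.3 kcal/mol. A single functional is one opinion, and a second one on the same geometry yields a barrier in electronic energy above the complex of the two partners at ωB97M-V/def2-TZVP//B3LYP-D3(BJ)/def2-SVP in the gas phase that comes to 11.5 kcal/mol.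

Is there any pause between the events? Along the path the bonds change in one stage. For each new bond there is also a mark on the path. For the carbon-carbon contact, C5-C6 is half changed at 46% of the stretch of the path in which the bonds change. For the nitrogen-carbon contact, N4-C3 is half changed at 59% of that stretch.

What is left to check is the product side, again at the two bonds that close the ring, and the energy that goes with them. Near that end, at 77% of the stretch of the path in which the bonds change the electronic energy at B3LYP-D3(BJ)/def2-SVP in the gas phase is 20.8 kcal/mol below the complex of the two partners, with C5-C6 at 1.69 Å (bond order 0.90), N4-C3 at 1.86 Å (0.75).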